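Which groups sit on the reacting atoms in `CCC(=O)[C:3]1=[C:2](OC)[CH2:4][O:1][C:9](=O)[CH2:5]1>>CCC(=O)[C:3]([C:2](OC)=[CH2:4])=[CH2:5].O=[C:9]=[O:1]`? The starting ring has six atoms: C2, C3, C4, C5, C9 and O1. C3 carries a propanoyl group through its carbonyl carbon, and C2 carries a methoxy group. These two ring carbons are joined by a double bond. C4 is a methylene group between C2 and O1, and C5 is a methylene group between C3 and C9. C9 is a carbonyl carbon, and O1 links it to C4, so C9 and O1 belong to the ester group of the ring.

What leaves the ring? The product side holds carbon dioxide. Its carbon is C9, and its two oxygens are O1 and the carbonyl oxygen on C9. Two bonds tie this unit to the rest of the ring, one on each side. C5-C9 breaks and C4-O1 breaks, both in the same step.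

What becomes of the remaining four carbons? They stay joined as a chain running C4, C2, C3, C5. C5-C3 rises to a double bond and C2-C4 rises to a double bond, while C3-C2 drops to a single bond. The product is a diene with C4 and C5 as its methylene ends. The propanoyl group stays on C3 and the methoxy group stays on C2, and neither group has a bond that changes as drawn.

And the departing unit? O1-C9 rises to a double bond, which gives C9 its second carbon-oxygen double bond.

How many bonds change? All six ring bonds do: two break and four change their order.

How high is the barrier to this change?

Each number in a solvent rests on single points at the gas-phase geometries, in electronic energy at B3LYP-D3(BJ)/def2-SVP, and is set against the gas phase; the barrier is counted from the minimum at the reactant end of the path; up to 0.5 kcal/mol counts as about the same. For this step the calculation finds a barrier of 45.7 kcal/mol in the gas phase. Acetonitrile lowers the barrier by 1.1 kcal/mol in the conductor-like model and lowers it by 0.6 kcal/mol in SMD. Toluene lowers the barrier by 0.4 kcal/mol in the conductor-like model and leaves it unchanged to the tenth of a kcal/mol in SMD: both count as about the same as in the gas phase. Acetonitrile leaves the barrier 0.7 kcal/mol below where toluene leaves it, both in the conductor-like model. By charge is meant the IAO charge.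

The labelled atoms are the ring atoms as drawn, C2, C3, C4, C5, C9 and O1, and at them C5-C9 and C4-O1 break, C5-C3 rises to a double bond, C2-C4 rises to a double bond, O1-C9 rises to a double bond and C3-C2 drops to a single bond. Signs aside, the labelled atoms bear about as much charge at the transition state as at the reactant end of the path. Of every 100 steps computed alike whose labelled atoms bear about as much charge, signs aside, at the transition state, acetonitrile in the conductor-like model lowers the barrier in 51, leaves it about the same in 33 and raises it in 16: this step is one of the 51 with the lower barrier; in SMD acetonitrile lowers this step's barrier.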